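`O=[C:7]1[O:4][CH2:1][CH:6]=[CH:9][C@H:8]1c1ccccn1>>O=[C:7]=[O:4].c1ccc(/[CH:8]=[CH:9]/[CH:6]=[CH2:1])nc1`

`O=[C:7]1[O:4][CH2:1][CH:6]=[CH:9][C@H:8]1C1CC1>>O=[C:7]=[O:4].C1CC1/[CH:8]=[CH:9]/[CH:6]=[CH2:1]`

The two reactions drawn here belong to one class: read from left to right, each is a retro-hetero-Diels-Alder loss of carbon dioxide from a 3,6-dihydro-2-pyranone to a diene.

Same in both: the ring and what happens to it. Each reactant is a six-membered cyclic ester, read around as C7, O4, C1, C6, C9, C8 and back to C7. C7 is the carbonyl carbon and carries the oxygen outside the ring, O4 is the ring oxygen, C1 is a methylene, C6 and C9 share the ring's carbon-carbon double bond, and C8 is a stereocentre with one hydrogen on it.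

For the 2-pyridyl member and the cyclopropyl member alike, two bonds break, C8-C7 and C1-O4, and the drawing has no bond forming between atoms that were unbonded. C8-C9 and C6-C1 each rise to a double bond, C9-C6 drops to a single bond, and O4-C7 rises to a double bond.

The one change is the group on C8: a pyridine ring joined through the carbon next to its nitrogen in the 2-pyridyl member, a three-membered carbocycle in the cyclopropyl member. C8 is one end of the breaking bond C8-C7, so the group sits directly on a reacting atom.

Products: carbon dioxide, made of C7, O4 and the carbonyl oxygen, plus a diene with the chain C8, C9, C6, C1. C1 is its terminal methylene, the group stays on C8, and the C8-C9 double bond is drawn trans.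

A barrier means, for both members, the height above the reactant at its lowest located minimum; every barrier below is computed at B3LYP-D3(BJ)/def2-SVP in the gas phase; no structure is optimised anew for the other kind of energy: geometries and harmonic frequencies are those of B3LYP-D3(BJ)/def2-SVP; a gap is called only where it is larger than 1.0 kcal/mol; to get the zero-point-corrected energy, the harmonic vibrations' zero-point energy is added to the electronic energy.

In electronic energy one finds a barrier of 36.6 kcal/mol for the 2-pyridyl member and of 38.8 kcal/mol for the cyclopropyl member, a gap of 2.2 kcal/mol with the 2-pyridyl member as the lower.

The barriers in the zero-point-corrected energy are 33.8 kcal/mol for the 2-pyridyl member and 36.1 kcal/mol for the cyclopropyl member; the 2-pyridyl member's is the lower by 2.3 kcal/mol.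

The change from electronic energy to the zero-point-corrected energy moves the 2-pyridyl member's barrier by -2.8 kcal/mol and the cyclopropyl member's by -2.7 kcal/mol; the gap, the cyclopropyl member's barrier less the 2-pyridyl member's, goes from +2.2 kcal/mol to +2.3 kcal/mol: a move of 0.1 kcal/mol.

Among 387 counted pairs that 306 reactions of the class form, the same change of the kind of energy moves a barrier by 2.5 kcal/mol in the median and a pair's gap by 0.1 kcal/mol, sizes without sign; eight of ten gaps move by 0.4 kcal/mol or less; where the gap is called in electronic energy, in 267 pairs, the order holds in the zero-point-corrected energy in 257, turns in none and is too close to call in 10; this pair is among those counted.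

Where a further pair of the class comes in, the gap in the zero-point-corrected energy is usually found within 0.4 kcal/mol of the gap in electronic energy; a barrier by itself moves by 2.5 kcal/mol in the median, at least twice as far as a gap (0.1 kcal/mol); the 0.4 kcal/mol comes from the spread of the gaps' moves and holds nothing of the error of the harmonic treatment.

For this pair the gap's move is 0.1 kcal/mol: within the 0.4 kcal/mol of eight in ten; and the order stands: the lower barrier is the 2-pyridyl member's in electronic energy and in the zero-point-corrected energy.

How often such an estimate holds was counted on some computed cases of the class; for further cases it may hold less often.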